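The forecaster had the drawn structures, the bonds that change, the method and the medium, and was asked for a barrier, two distances and the position of the saddle point. It had no energy, no geometry and no orbital to lean on. The whole step is `CC(=O)/[CH:9]=[N+:3](\C)[CH2-:6].N#C[C:4](C#N)=[CH2:2]>>CC(=O)[C@@H:9]1[N:3](C)[CH2:6][C:4](C#N)(C#N)[CH2:2]1`. To fix the names, partner A is `[CH2-:6]/[N+:3](C)=[CH:9]/C(C)=O`, which bears N3, C6 and C9, and partner B is `[CH2:2]=[C:4](C#N)C#N`, which bears C2 and C4. As drawn, C9 carries the acetyl group and C6 is a bare methylene end bearing the formal negative charge, with N3 positive between them. In the other molecule C4 carries both cyano groups and C2 is a plain methylene. C9-C2 forms and C6-C4 forms, and the product is a five-membered ring holding one nitrogen.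

The forecaster reasoned that a nucleophile would go for the unsubstituted end of the alkene, so that negative charge could settle between the two cyano groups. It thought the acetyl-bearing end of the ylide to be the weaker nucleophile of the two, and it thought the bare methylene end would have to approach the doubly substituted carbon. From that mismatch the forecaster concluded that the bond to the free methylene of the alkene should be the tighter contact at the saddle point, while the other should still be a long contact. On the energy, the forecaster argued that the electronic barrier should be small for so activated an alkene. It expected the mismatched orientation, the approach to the substituted carbon and the cost of bringing two molecules together to push the free-energy barrier up. The forecaster judged that the s-cis acetyl arrangement would cost nothing serious. With long forming bonds and incomplete charge transfer in mind, it expected the saddle point to lie early on the path.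

Now to the optimised saddle point, which has the acetyl carbonyl s-cis to the C9-N3 double bond, distances at the start. The acetyl-bearing carbon meets the alkene methylene with C9-C2 measuring 2.31 Å at the transition state. The forecast of 2.25 Å for C9-C2 came out 0.06 Å too short, which counts as a hit. The second contact, between the ylide methylene and the dicyano carbon, shows C6-C4 measuring 2.75 Å. For this distance, the forecast of 2.75 Å for C6-C4 came out exactly right, which counts as a hit. At the far end of the path the ring has C9-C2 measuring 1.54 Å at the product end of the path and C6-C4 measuring 1.60 Å.

How far have the bonds come by then? A word on definitions is needed here: bond orders are Wiberg bond orders in the IAO basis and charges are IAO charges, at B3LYP-D3(BJ)/def2-SVP. By that count, C9-C2 has covered 15% of the way to its product bond order at the transition state, and C6-C4 has covered 5% of the way to its product bond order. Over the pair, the two forming bonds have made 10% of their change in bond order on average. As to where the saddle point lies on the path, the blind forecast that the transition state would be early holds: this is an early transition state. Electrons have already moved between the two molecules: partner A has given up 0.30 e of charge at the transition state.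

That leaves the energies, and the convention comes with them: unless something else is named, an energy here is a free energy (low modes after Grimme, 1 M) at ωB97M-V/def2-TZVP on geometries from B3LYP-D3(BJ)/def2-SVP in the gas phase, and a barrier is counted from the separated molecules. Ring closure comes with a reaction energy of -44.1 kcal/mol in free energy (low modes after Grimme, 1 M) between the separate, relaxed molecules of the two sides at ωB97M-V/def2-TZVP//B3LYP-D3(BJ)/def2-SVP in the gas phase. Splitting the electronic barrier into its parts, the 4.0 kcal/mol of electronic energy to distort partner A, the 3.4 kcal/mol of electronic energy to distort partner B and the electronic interaction energy of -20.6 kcal/mol between them add up to the barrier of -13.2 kcal/mol in electronic energy above the separated molecules at B3LYP-D3(BJ)/def2-SVP in the gas phase. What a chemist planning this cycloaddition wants is the free-energy figure, and the calculation finds a 2.4 kcal/mol barrier in free energy (low modes after Grimme, 1 M) above the separated molecules at ωB97M-V/def2-TZVP//B3LYP-D3(BJ)/def2-SVP in the gas phase. Set against that value, the blind forecast of 15.0 kcal/mol for the barrier in free energy (low modes after Grimme, 1 M) above the separated molecules at ωB97M-V/def2-TZVP//B3LYP-D3(BJ)/def2-SVP in the gas phase came out 12.6 kcal/mol too high.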